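Start at the reactant end, with every bond still as drawn. On one side there is a bare fluoride ion, `[F-:4]`, carrying a formal negative charge. On the other side is bromoacetonitrile, `N#C[CH2:7][Br:3]`: a methylene carbon, C7, which holds a cyano group, two hydrogens and the bromine Br3. The products are fluoroacetonitrile, `N#C[CH2:7][F:4]`, and a bromide ion, `[Br-:3]`. Comparing the two sides, the cyano group and the two hydrogens stay on C7 throughout. Only two bonds are involved. F4-C7 forms. C7-Br3 breaks. The negative charge, as drawn, passes from the fluorine to the bromine.

That leaves several things open, and the drawings alone cannot settle them. Does the exchange at C7 happen in a single go, or is there a stop on the way? Where along the path does the top of the hill lie? How high is it? And where do the atoms stand once the hill has been crossed?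

Some conventions are needed to read what comes next. For the energies, the level is B3LYP-D3(BJ)/ma-def2-SVP (with p functions on hydrogen) in a conductor-like polarizable continuum model of acetonitrile and the energies are given in electronic energy, unless something else is named; a barrier is counted from the complex of the two partners; the geometries were optimised in that medium too. For the bonds, by bond order is meant the Wiberg bond order in the IAO basis.

On the question of a stop on the way, the path runs in one stage. There is then one summit to look for, and the things to watch there are the distance from the incoming fluorine to C7 and the distance from C7 to the departing bromine. In the computed path, at 39% of the stretch of the path in which the bonds change the electronic energy at B3LYP-D3(BJ)/ma-def2-SVP (with p functions on hydrogen) in a conductor-like polarizable continuum model of acetonitrile is 12.3 kcal/mol above the complex of the two partners, with F4-C7 at 2.00 Å (bond order 0.29), C7-Br3 at 2.38 Å (0.55). This point is the summit itself: the transition state lies at 39% of the stretch of the path in which the bonds change. As a verdict on its position, judged by how far the bond changes have come, the transition state is early.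

How high is the hill for somebody planning this substitution? The climb comes out as a 12.3 kcal/mol barrier in electronic energy above the complex of the two partners at B3LYP-D3(BJ)/ma-def2-SVP (with p functions on hydrogen) in a conductor-like polarizable continuum model of acetonitrile. A second functional with a bigger basis, applied to the same geometries, yields a 12.4 kcal/mol barrier in electronic energy above the complex of the two partners at ωB97M-V/def2-TZVP//B3LYP-D3(BJ)/ma-def2-SVP (with p functions on hydrogen) in a conductor-like polarizable continuum model of acetonitrile.

How do the two bonds share the journey? For the new bond, F4-C7 reaches half of its change at 56% of the stretch of the path in which the bonds change. For the old bond, C7-Br3 reaches half of its change at 45% of that stretch.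

What remains is the product end. The things to look at there are the same two distances at C7, the bond orders that go with them, and the energy relative to the starting complex. Close to the end of the stretch, at 96% of the stretch of the path in which the bonds change the electronic energy at B3LYP-D3(BJ)/ma-def2-SVP (with p functions on hydrogen) in a conductor-like polarizable continuum model of acetonitrile is 8.9 kcal/mol below the complex of the two partners, with F4-C7 at 1.44 Å (bond order 0.80), C7-Br3 at 2.83 Å (0.07).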